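`FC(F)(F)[CH2:5]/[CH:3]=[CH:8]\[CH:9]=[CH2:2]`

Bonds to keep straight: H5-C2 forms and H5-C5 breaks. That is the whole atom movement; the hydrogen leaves one end of a five-carbon chain and arrives at the other.

The reactant is `FC(F)(F)[CH2:5]/[CH:3]=[CH:8]\[CH:9]=[CH2:2]`. C5 is the saturated carbon next to the trifluoromethyl group, and it carries H5. Going along the chain from C5 come C3, C8, C9 and then the terminal methylene C2. As drawn, the double bonds sit at C3-C8 and C9-C2. The product is `FC(F)(F)/[CH:5]=[CH:3]\[CH:8]=[CH:9]/[CH3:2]`. Here C2 has become a methyl group holding the former H5.

The carbon skeleton has to shuffle its double bonds to make this work. C5-C3 rises to a double bond. C8-C9 rises to a double bond. C3-C8 drops to a single bond. C9-C2 drops to a single bond. So six bonds change in the same step, two to hydrogen and four in the chain, and both ends of the step are conjugated dienes. The difference is where the trifluoromethyl group stands: on a saturated carbon in `C=C/C=C\CC(F)(F)F`, directly on the diene in `C/C=C\C=C/C(F)(F)F`.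

Note to self on how the numbers were obtained: the saddle point and the two minima were optimised at B3LYP-D3(BJ)/def2-SVP, and the other levels are single points on those geometries.

Questions I want answered. How high is the climb to the saddle point? How much does that number move when the level changes? Which way does each of the other levels move it?

Convention for the energies: what follows is electronic energy at B3LYP-D3(BJ)/def2-SVP in the gas phase wherever nothing else is named, with each barrier counted from the minimum at the reactant end of the path.

For the climb at the level of the geometries, the calculation gives a 35.8 kcal/mol barrier in electronic energy above the minimum at the reactant end of the path at B3LYP-D3(BJ)/def2-SVP in the gas phase. Between the two dienes it gives a reaction energy of 2.6 kcal/mol in electronic energy between the minima at the two ends of the path at B3LYP-D3(BJ)/def2-SVP in the gas phase.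

Next level, same basis set name. The calculation gives a 34.0 kcal/mol barrier in electronic energy above the minimum at the reactant end of the path at PBE0-D3(BJ)/def2-SVP//B3LYP-D3(BJ)/def2-SVP in the gas phase. As for the shift, set against B3LYP-D3(BJ)/def2-SVP, PBE0-D3(BJ)/def2-SVP//B3LYP-D3(BJ)/def2-SVP lowers the barrier, counted from the minimum at the reactant end of the path, by 1.8 kcal/mol, both in electronic energy in the gas phase. Between the end points it gives a reaction energy of 2.6 kcal/mol in electronic energy between the minima at the two ends of the path at PBE0-D3(BJ)/def2-SVP//B3LYP-D3(BJ)/def2-SVP in the gas phase.

Then the third level. The calculation gives a 40.2 kcal/mol barrier in electronic energy above the minimum at the reactant end of the path at ωB97M-V/def2-TZVP//B3LYP-D3(BJ)/def2-SVP in the gas phase. Between the end points it gives a reaction energy of 3.3 kcal/mol in electronic energy between the minima at the two ends of the path at ωB97M-V/def2-TZVP//B3LYP-D3(BJ)/def2-SVP in the gas phase. As for the shift, set against B3LYP-D3(BJ)/def2-SVP, ωB97M-V/def2-TZVP//B3LYP-D3(BJ)/def2-SVP raises the barrier, counted from the minimum at the reactant end of the path, by 4.4 kcal/mol, both in electronic energy in the gas phase.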